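`N#CC[CH2:9][C:3]Cl`

The bond to make is H9-C3 and the bond to break is H9-C9, and the drawing of the step carries both labels: `N#CC[CH2:9][C:3]Cl>>N#CC/[CH:9]=[CH:3]\Cl`. The step drawn here, read from left to right, is a 1,2-shift of hydrogen in a singlet carbene.

Start with the reactant, `N#CC[CH2:9][C:3]Cl`. It is an open, unbranched chain of four carbons, with a nitrogen at one end and a chlorine at the other, and it has no ring and no formal charge. The nitrogen belongs to a cyano group, whose carbon is joined to an unlabelled methylene carbon. That methylene carbon is joined in turn to C9. C9 bears two hydrogens, H9 and a second one that has no label, and its remaining bond goes to C3. C3 is the carbene carbon at the end of the chain: it has two neighbours, C9 and the chlorine, and it carries no hydrogen.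

The cyano group is attached to the methylene carbon and to neither reacting atom. The chlorine is attached to C3 on both sides of the arrow, and the unnamed hydrogen is attached to C9 on both sides. The bonds that hold these groups in place are absent from the list of changes.

The H9-C9 bond breaks, the H9-C3 bond forms, and C9-C3 rises to a double bond. In the product, `N#CC/[CH:9]=[CH:3]\Cl`, C3 now bears the former H9 and the chlorine, and C9 bears one hydrogen and the cyanomethyl group. The chlorine and the cyanomethyl group are drawn on the same side of the new double bond.

Electronic energies in the gas phase, barriers from the reactant at its lowest located minimum; both levels on geometries from B3LYP-D3(BJ)/def2-SVP. From B3LYP/def2-SVP to B3LYP-D3(BJ)/def2-SVP this step's barrier goes from 10.3 kcal/mol to 10.5 kcal/mol: by +0.2 kcal/mol. Of its class 117 steps are computed alike: for them that move has a median of +0.3 kcal/mol, and eight of ten lie between 0.0 kcal/mol and +1.3 kcal/mol: this step lies inside that span. Between B3LYP/def2-SVP and B3LYP-D3(BJ)/def2-SVP the class's median move is small, +0.3 kcal/mol: on a next step of this class computed alike it is the allowance that counts: 1.0 kcal/mol around the barrier at B3LYP/def2-SVP with the median added, as in eight of ten or more of these steps. For this step the sum is 10.6 kcal/mol and the barrier at B3LYP-D3(BJ)/def2-SVP 10.5 kcal/mol: 0.1 kcal/mol apart, within the allowance; without the median added the miss is 0.2 kcal/mol; this step is one of the 117 steps counted.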